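Look first at what hangs on the atoms that will react. In `CC(=O)[CH:8]=[N+:3]=[N-:2]` the carbon C8 carries one hydrogen and a ketone carbonyl group. It is joined to N3, which bears the formal plus charge, and N2, at the end of the chain, bears the formal minus charge. In `COC(=O)C[C:5]#[CH:9]` the triple bond sits at the end of the chain: C9 carries one hydrogen, and C5 carries a methylene group that leads on to a methyl ester. So one carbonyl group sits directly on a reacting carbon, and the ester carbonyl stands one carbon away from C5.

N3 stands between C8 and N2, so the diazo unit offers C8 and N2 as its two ends, and the alkyne offers C5 and C9. The product as drawn is `COC(=O)C[C:5]1=[CH:9][N:2]=[N:3][C@H:8]1C(C)=O`. It has a five-membered ring. C8 is joined to C5 and N2 to C9, which puts the ketone carbonyl and the ester side chain on neighbouring ring atoms, and C8 and C9 each keep their hydrogen. Two bonds form, C8-C5 and N2-C9. C8-N3 drops to a single bond, and C5-C9, triple in the alkyne, is double in the product.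

As drawn, from left to right, this step is a 1,3-dipolar cycloaddition of a diazo compound to an alkyne.

Read every energy as electronic energy at B3LYP-D3(BJ)/def2-SVP in the gas phase unless the sentence names something else, and every barrier as measured from the complex of the two partners. Also, the bond orders are of Wiberg's kind, in the IAO basis.

The atoms to watch are C8 and C5, and N2 and C9: at 3% of the stretch of the path in which the bonds change the electronic energy at B3LYP-D3(BJ)/def2-SVP in the gas phase is 12.6 kcal/mol above the complex of the two partners, with C8-C5 at 2.60 Å (bond order 0.06), N2-C9 at 2.51 Å (0.07).

Where does the transition state lie? The transition state lies at 34% of the stretch of the path in which the bonds change.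

How high does the path go there? The calculation gives a 21.8 kcal/mol barrier at B3LYP-D3(BJ)/def2-SVP in the gas phase, in electronic energy, above the complex of the two partners, and beside it stands a 24.3 kcal/mol barrier at ωB97M-V/def2-TZVP//B3LYP-D3(BJ)/def2-SVP in the gas phase, in electronic energy, above the complex of the two partners.

Is this transition state early or late? Early or late is judged here by the bond orders: on average the two forming bonds have come 28% of their way at the transition state (early under 40%, late over 60%), which makes it early; the place on the way, in per cent of the stretch, is a second measure.

In the optimised structure the reacting atoms form a ring of five atoms, and the carbonyl group on C8 is s-trans, with its oxygen on the side of its bond to C8 away from the double bond C8-N3. The path has a single stage.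

Back to C8, C5, N2 and C9: at 96% of the stretch of the path in which the bonds change the electronic energy at B3LYP-D3(BJ)/def2-SVP in the gas phase is 31.4 kcal/mol below the complex of the two partners, with C8-C5 at 1.56 Å (bond order 0.96), N2-C9 at 1.55 Å (1.02).

The point at 96% of that stretch is not the path's end: its energy stands 9.6 kcal/mol above the minimum at the product end of the path. The step as a whole comes out with a reaction energy of -41.0 kcal/mol at B3LYP-D3(BJ)/def2-SVP in the gas phase, in electronic energy, between the minima at the two ends of the path.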